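`c1ccc(O[C:3](/[CH:6]=[CH:1]\[CH:8]=[CH2:7])=[CH2:2])cc1`

Both reactants are open chains of six carbons, in the order C2, C3, C6, C1, C8, C7, with double bonds drawn at C3-C2, C1-C6 and C7-C8. One member is `[CH2:7]=[CH:8]/[CH:1]=[CH:6]\[C:3](=[CH2:2])Oc1ccccc1`, the other `[CH2:7]=[CH:8]/[CH:1]=[CH:6]\[C:3](=[CH2:2])Br`. The one difference is the group on C3: phenoxy in one member, bromo in the other. For the phenoxy member the closure is `c1ccc(O[C:3](/[CH:6]=[CH:1]\[CH:8]=[CH2:7])=[CH2:2])cc1>>c1ccc(O[C:3]2=[CH:6][CH:1]=[CH:8][CH2:7][CH2:2]2)cc1`, and the bromo member carries the same labels.

Which bonds change? C7-C2 forms and closes the ring. C3-C2, C1-C6 and C7-C8 each drop to a single bond, while C6-C3 and C8-C1 each rise to a double bond.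

Where does the group stand relative to these changes? C3 takes on no new neighbour, yet it is bonded to C2, one of the two ends that join.

What should such a group do to the barrier? The forecaster reasoned that a group on an internal carbon would act only indirectly. It expected bromine to give weak electronic help at a small cost near C2 and C6. The forecaster argued that the phenoxy oxygen would donate its lone pair into the triene and ready C2 to reach across to C7. It judged that this donation would persist along the way to the product. The forecaster concluded that the phenoxy member would have the lower barrier. It expected the internal position of the group to limit the margin.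

Energies are given in electronic energy at ωB97M-V/def2-TZVP//B3LYP-D3(BJ)/def2-SVP in the gas phase, unless something else is named, and a barrier is counted from the reactant at its lowest located minimum. The blind forecast that the phenoxy member would have the lower barrier does not hold: the barrier in electronic energy above the reactant at its lowest located minimum at ωB97M-V/def2-TZVP//B3LYP-D3(BJ)/def2-SVP in the gas phase for the phenoxy member, 29.3 kcal/mol, is higher than that for the bromo member, 27.8 kcal/mol. From one member to the other, the barrier in electronic energy above the reactant at its lowest located minimum at ωB97M-V/def2-TZVP//B3LYP-D3(BJ)/def2-SVP in the gas phase of the bromo member lies 1.5 kcal/mol below that of the phenoxy member. The blind forecast of 1.5 kcal/mol for the gap by which the phenoxy member would lie below the other, both barriers taken in electronic energy above the reactant at its lowest located minimum at ωB97M-V/def2-TZVP//B3LYP-D3(BJ)/def2-SVP in the gas phase, came out 3.0 kcal/mol too large.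

What do the two transition states look like? The bond orders are of Wiberg's kind, in the IAO basis, at B3LYP-D3(BJ)/def2-SVP. The bond to ask about is C7-C2, the new bond at the atom next to the group. Set side by side, the share of its change in bond order that C7-C2 has made at the transition state of the phenoxy member, 41%, and that at the transition state of the bromo member, 41%, are about the same. And where does each saddle point stand along its path? The transition state is central in both members.

Where does the step end? The products are `[CH:1]1=[CH:8][CH2:7][CH2:2][C:3](Oc2ccccc2)=[CH:6]1` and `Br[C:3]1=[CH:6][CH:1]=[CH:8][CH2:7][CH2:2]1`, each with the group still on C3, now a ring atom. The reaction energy in electronic energy between the separate, relaxed molecules of the two sides at ωB97M-V/def2-TZVP//B3LYP-D3(BJ)/def2-SVP in the gas phase for the phenoxy member, -21.7 kcal/mol, and that for the bromo member, -22.6 kcal/mol, are about the same.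

And with the energies taken at the level of the geometries themselves? The barrier in electronic energy above the reactant at its lowest located minimum at B3LYP-D3(BJ)/def2-SVP in the gas phase for the phenoxy member, 26.9 kcal/mol, is higher than that for the bromo member, 24.2 kcal/mol.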